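`COC(=O)[N-:5]/[N+:7](C)=[N:6]/C.N#CC[CH:3]=[CH2:2]>>COC(=O)[N:5]1[N:7](C)[N:6](C)[C@@H:3](CC#N)[CH2:2]1`

`C/[N:6]=[N+:7](\C)[N-:5]C(=O)C(F)(F)F.N#CC[CH:3]=[CH2:2]>>C[N:6]1[N:7](C)[N:5](C(=O)C(F)(F)F)[CH2:2][C@H:3]1CC#N`

Each of the two reactions drawn here, read from left to right, is a 1,3-dipolar cycloaddition of an azimine to an alkene.

Same in both: the alkene partner and the three-nitrogen chain of the azimine. The alkene has its double bond between C3 and C2, with C2 a bare methylene end and C3 carrying one hydrogen and a cyanomethyl group. The cyano group is untouched in either reaction. In the azimine the nitrogens run N6, N7, N5. N7 is the middle atom, with a methyl group and the formal plus charge. N6 is one end, with a methyl group and a double bond to N7. N5 is the other end, with the formal minus charge and an acyl group.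

Two bonds form, the same two in both members: N6-C3 and N5-C2. N6 closes onto the carbon with the cyanomethyl group, N5 onto the methylene end. N6-N7 drops to a single bond, and so does C3-C2.

The group on N5 is the one thing changed. The methoxycarbonyl member has a methoxycarbonyl group there, the trifluoroacetyl member a trifluoroacetyl group. In each, a carbonyl carbon is bonded straight to N5, an atom of the new N5-C2 bond. That carbonyl carbon also carries a methoxy group in the one member and a trifluoromethyl group in the other.

Each product is a neutral, saturated five-membered ring of three adjacent nitrogens and two carbons. Its nitrogens carry the acyl group and two methyl groups, and one ring carbon carries the cyanomethyl group.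

Two barriers that lie 1.0 kcal/mol or less apart count as too close to call; each structure is the one optimised at B3LYP-D3(BJ)/def2-SVP, whatever the level of its energy; electronic energy and the gas phase hold for every barrier here; the zero of both barriers is the separated molecules. The members are compared by their endo transition states, and the exo ones are left out. The methoxycarbonyl member comes to a barrier of 3.9 kcal/mol at B3LYP-D3(BJ)/def2-SVP, the trifluoroacetyl member to one of 4.5 kcal/mol, a gap of 0.6 kcal/mol: too close to call. The barriers at B3LYP-D3(BJ)/def2-TZVP are 10.5 kcal/mol for the methoxycarbonyl member and 12.1 kcal/mol for the trifluoroacetyl member: the methoxycarbonyl member has the lower one, by 1.6 kcal/mol. Going from B3LYP-D3(BJ)/def2-SVP to B3LYP-D3(BJ)/def2-TZVP, the barrier of the methoxycarbonyl member moves by +6.6 kcal/mol, that of the trifluoroacetyl member by +7.6 kcal/mol: the gap (the trifluoroacetyl member's barrier less the methoxycarbonyl member's) goes from +0.6 kcal/mol to +1.6 kcal/mol and so moves by 1.0 kcal/mol. Over 189 counted pairs, made of 162 reactions of this class, a gap moves by 0.7 kcal/mol in the median where a barrier moves by 6.3 kcal/mol (sizes alone), and by 1.3 kcal/mol or less in eight pairs of ten; of the 117 pairs whose gap is called at B3LYP-D3(BJ)/def2-SVP, the order is kept at B3LYP-D3(BJ)/def2-TZVP by 86, turned round by none and too close to call for 31; this pair is among those counted. If a further pair of this class is in question, take the gap at B3LYP-D3(BJ)/def2-SVP as the estimate of the gap at B3LYP-D3(BJ)/def2-TZVP, usually to within 1.3 kcal/mol; the barriers themselves move at least twice as far: 6.3 kcal/mol in the median against 0.7 kcal/mol; the 1.3 kcal/mol comes from the spread of the gaps' moves and holds nothing of the error of either level. This pair's own move of the gap, 1.0 kcal/mol, lies within the 1.3 kcal/mol of eight in ten; too close to call at B3LYP-D3(BJ)/def2-SVP, the pair's order is called at B3LYP-D3(BJ)/def2-TZVP: the methoxycarbonyl member has the lower barrier.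

How often such an estimate holds was counted on some computed cases of the class; for further cases it may hold less often.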